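Notes to self on the fragmentation of `C[O:2][CH2:1][CH2:8]C=O`. Start with what sits where. C1 carries the methoxy oxygen O2, the hydrogen H1, one further hydrogen, and the methylene carbon C8. C8 in turn is joined to the aldehyde group. The products are `C[O+:2]=[CH-:1]` and `O=C[CH3:8]`. So C1-C8 breaks, C1-H1 breaks, and C8-H1 forms. C1, H1 and C8 are the three ring atoms of the transition state: H1 hops between two carbons that are themselves coming apart. C1 ends up with only O2 and one hydrogen as neighbours, and O2-C1 is drawn single in the reactant and double in the product, with formal charges on both atoms.

What would one expect from the structures alone? The forecaster reasoned that a whole carbon-carbon bond must be paid for while only one new bond to hydrogen comes back. It thought that donation from the lone pair on O2 should steady the leftover carbon, and that the barrier should still be very high. On the sequence, the forecaster reasoned backward from the reverse reaction, an insertion in which hydrogen would be reached for at the start and the carbon-carbon bond would close at the end. Read in this direction, the carbon-carbon bond was expected to stretch while H1 would still sit on C1. The forecaster concluded that the transition state would come late. Since the two motions should be so unequally advanced, it expected two distinguishable stages through the single transition state.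

Conventions before any number: barriers are counted from the minimum at the reactant end of the path; unless something else is named they are given in electronic energy, in the gas phase, at B3LYP-D3(BJ)/def2-SVP. Also, bond orders are Wiberg bond orders in the IAO basis.

Now along the path, from the reactant end. What to look at near the start of the stretch is where H1 stands relative to its two carbons, and how long the carbon-carbon bond is there. The calculation gives that at 4% of the stretch of the path in which the bonds change the electronic energy at B3LYP-D3(BJ)/def2-SVP in the gas phase is 25.4 kcal/mol above the minimum at the reactant end of the path, with C8-H1 at 2.43 Å (bond order 0.00), C1-H1 at 1.10 Å (0.94), C1-C8 at 2.00 Å (0.80).

Next thing to check is the top of the path. The same three bonds are the ones to watch, and the question is how H1 is shared between C1 and C8 there. The calculation finds that at 59% of that stretch the energy is 75.1 kcal/mol, with C8-H1 at 1.37 Å (bond order 0.39), C1-H1 at 1.29 Å (0.54), C1-C8 at 2.44 Å (0.37).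

That point is the saddle point itself: the transition state lies at 59% of the stretch of the path in which the bonds change. For the height of the climb the calculation gives a barrier of 75.1 kcal/mol in electronic energy above the minimum at the reactant end of the path at B3LYP-D3(BJ)/def2-SVP in the gas phase. Single points on the same geometries give a barrier of 81.1 kcal/mol in electronic energy above the minimum at the reactant end of the path at ωB97M-V/def2-TZVP//B3LYP-D3(BJ)/def2-SVP in the gas phase.

How do the three bonds compare at the top? By the bond orders, C1-C8 is further along than C1-H1 at the transition state. Likewise, at the transition state, C8-H1 is less advanced than C1-C8.

Now the forecast, guess by guess. On the height: the blind forecast of 68.0 kcal/mol for the barrier in electronic energy above the minimum at the reactant end of the path at B3LYP-D3(BJ)/def2-SVP in the gas phase came out 7.1 kcal/mol too low. On where the saddle point sits: the blind forecast that the transition state would be late does not hold: judged by how far the bond changes have come, the transition state is central. On the shape of the path: the forecast that the path would run in two stages does not hold: along the path the bonds change in one stage. On the sequence: the forecast that C1-C8 would change before C1-H1 along the path has the numbers leaning in its favour: they put C1-C8 ahead, though not by enough on every measure for a firm call.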